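Notes to self on the dehydration of `O[C@H]1C[C@H]2C[C@H]21`. What the forecaster could see: the drawn structures, the list of bonds that change, the level and the medium. What it could not see: any energy, length or bond order from the calculation.

The structures first. The reactant `C1[C@H:2]2[CH2:6][C@H:1]2[C@H:9]1[OH:8]` is a bicyclic alcohol, a four-membered ring sharing one edge with a cyclopropane, and the hydroxyl group sits on C9, next to the ring-fusion carbon C1. The products are the diene `C1=CCC=C1` and water. Reading the whole reaction `C1[C@H:2]2[CH2:6][C@H:1]2[C@H:9]1[OH:8]>>C1[CH:2]=[CH:6][CH:1]=[CH:9]1.[OH2:8]` bond by bond: O8-C9 breaks, C2-C1 breaks, C6-H6 breaks, and O8-H6 forms. C2-C6 rises to a double bond and C9-C1 rises to a double bond. The atoms O8, C9, C1, C2, C6 and H6 can be walked round as a closed loop, so the reacting atoms form a six-membered ring at the saddle point.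

Now the forecast. The forecaster pictured a single cyclic fragmentation in which the shared cyclopropane edge would feed electrons toward the departing oxygen, while the oxygen would pull the hydrogen off the methylene carbon. It reasoned that the barrier should be high because a carbon-oxygen bond and a carbon-hydrogen bond would both have to be largely broken at the top. It thought that hydroxyl without acid would leave poorly. The forecaster argued that opening the three-membered ring and gaining a conjugated diene should take something off the cost. For the geometry, it expected the carbon-oxygen bond to be the weakest link and to be stretched a long way. The oxygen-hydrogen bond was expected to be only partly made, with the hydrogen roughly midway between its two partners. The forecaster reasoned that advanced heavy-atom breaking should be balanced by hydrogen transfer and double-bond formation about midway, so it guessed a central transition state.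

On to the calculation, geometry before energy. The leaving group comes up for inspection at once: the optimised structures have O8-C9 measuring 1.41 Å at the reactant end of the path and O8-C9 measuring 2.16 Å at the transition state. On this distance, the forecast of 2.05 Å for O8-C9 was 0.11 Å too short, which counts as a hit.

Next the hydrogen. It starts on carbon, with C6-H6 measuring 1.10 Å at the reactant end of the path, and the saddle point shows C6-H6 measuring 1.63 Å at the transition state and O8-H6 measuring 1.09 Å. For reference, water ends up with O8-H6 measuring 0.97 Å at the product end of the path. The blind forecast of 1.30 Å for O8-H6 at the transition state was 0.21 Å too long.

The cyclopropane edge is the remaining breaking bond, and the calculation finds C2-C1 measuring 1.53 Å at the reactant end of the path against C2-C1 measuring 1.60 Å at the transition state. The vibration at the saddle point is a single imaginary frequency of 586i cm-1; of the stretching of the four forming and breaking bonds in the imaginary mode, C6-H6 makes up 60%, and of the stretching of the four forming and breaking bonds in the imaginary mode, C2-C1 makes up 1%.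

How far has each bond come? A convention to fix beforehand: the bond orders are of Wiberg's kind, in the IAO basis and the charges are IAO charges, at B3LYP-D3(BJ)/def2-SVP. By that count, O8-C9 stands at 72% of its change in bond order at the transition state, O8-H6 stands at 68% of its change in bond order and C6-H6 stands at 67% of its change in bond order. For the ring bond, C2-C1 stands at 18% of its change in bond order, and the bond order of C2-C1 at the transition state, 0.77, is larger than that of O8-C9, 0.28. The two bonds gaining order show C2-C6 with a bond order of 1.15 at the transition state and C9-C1 with a bond order of 1.39. As for sequence, along the path O8-C9 changes before C2-C1, and along the path O8-H6 and C6-H6 change together. The path runs in one stage. Over the set, the four forming and breaking bonds have made 56% of their change in bond order on average at the transition state, with a synchronicity of 0.78 at the transition state. Where that puts the saddle point on the path: the blind forecast that the transition state would be central holds: the transition state is central.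

Charges, for later: oxygen carries a charge of -0.53 e on O8 at the reactant end of the path and a charge of -0.64 e on O8 at the transition state. The moving hydrogen has a charge of 0.13 e on H6 at the reactant end of the path and a charge of 0.29 e on H6 at the transition state.

Energies come at the end. Convention: unless something else is named, an energy here is an electronic energy at ωB97M-V/def2-TZVP on geometries from B3LYP-D3(BJ)/def2-SVP in the gas phase, and a barrier is counted from the minimum at the reactant end of the path. The overall change is a reaction energy in electronic energy between the minima at the two ends of the path at ωB97M-V/def2-TZVP//B3LYP-D3(BJ)/def2-SVP in the gas phase that comes to -18.8 kcal/mol. Getting over the top costs an 83.5 kcal/mol barrier in electronic energy above the minimum at the reactant end of the path at ωB97M-V/def2-TZVP//B3LYP-D3(BJ)/def2-SVP in the gas phase. Set against that number, the blind forecast of 47.0 kcal/mol for the barrier in electronic energy above the minimum at the reactant end of the path at ωB97M-V/def2-TZVP//B3LYP-D3(BJ)/def2-SVP in the gas phase was 36.5 kcal/mol too low.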